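`C[N:2]([SiH3:6])[CH:3]=[O:5]>>C/[N:2]=[CH:3]/[O:5][SiH3:6]`

`C[N:2]([SiH3:6])[C:3](c1ccc(C#N)cc1)=[O:5]>>C/[N:2]=[C:3](\c1ccc(C#N)cc1)[O:5][SiH3:6]`

Read from left to right, both reactions drawn here are of one class: each is a 1,3-shift of a silyl group from nitrogen to oxygen.

The single change between the two structures sits on C3: the hydrogen member has a hydrogen atom there, the 4-cyanophenyl member a 4-cyanophenyl group. The rest is drawn identically. Reactant of the hydrogen member: a formamide whose nitrogen, N2, carries a methyl group and a silyl group. Reactant of the 4-cyanophenyl member: the matching benzamide, with a cyano group on the ring carbon opposite the one bonded to C3. In both, C3 is the carbonyl carbon, double-bonded to O5, and Si6 is the silicon of the silyl group. The bond changes are the same for both: Si6-O5 forms and Si6-N2 breaks. As drawn, N2-C3 rises to a double bond and C3-O5 drops to a single bond. Now the position of the varied group: C3 is an end of neither Si6-O5 nor Si6-N2, but it is bonded directly to N2 and to O5, so the group sits next to the atoms that exchange silicon. Its own bond to C3 is drawn unchanged. The products are silyl imidates: N2 keeps the methyl group and O5 holds Si6.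

The two barriers have the same kind of zero: the reactant at its lowest located minimum; no structure is optimised anew in the solvent model: the geometries are the gas-phase ones; a gap is called only where it is larger than 1.0 kcal/mol; electronic energy and the level B3LYP-D3(BJ)/def2-SVP apply to every barrier here.

In the gas phase one finds a barrier of 16.5 kcal/mol for the hydrogen member and of 12.4 kcal/mol for the 4-cyanophenyl member, a gap of 4.1 kcal/mol with the 4-cyanophenyl member as the lower.

For the hydrogen member the barrier in a conductor-like polarizable continuum model of acetonitrile is 16.8 kcal/mol, for the 4-cyanophenyl member it is 12.9 kcal/mol: the two lie 3.9 kcal/mol apart, and the 4-cyanophenyl member has the lower barrier.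

The barriers move by +0.3 kcal/mol for the hydrogen member and by +0.5 kcal/mol for the 4-cyanophenyl member between the gas phase and the conductor-like model of acetonitrile: the gap (the 4-cyanophenyl member's barrier less the hydrogen member's) goes from -4.1 kcal/mol to -3.9 kcal/mol and so moves by 0.2 kcal/mol.

Among 244 counted pairs that 171 reactions of the class form, the median size of a barrier's move is 0.8 kcal/mol, that of a gap's move 0.2 kcal/mol; 0.5 kcal/mol or less is the move of eight gaps in ten; 162 of the pairs have a gap that is called in the gas phase: in the conductor-like model of acetonitrile the order is kept in 152 of these, turned round in none and too close to call in 10; this pair is one of those counted.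

With a further pair of the class in view, the estimate of the gap in the conductor-like model of acetonitrile is the gap in the gas phase, to within 0.5 kcal/mol in eight cases of ten; a single barrier is another matter: its median move, 0.8 kcal/mol, is at least twice the gap's, 0.2 kcal/mol; the 0.5 kcal/mol comes from the spread of the gaps' moves and says nothing of the error of the continuum model.

Here the gap moves by 0.2 kcal/mol, which is within the allowance of 0.5 kcal/mol; the pair's order holds: the 4-cyanophenyl member has the lower barrier in the gas phase and in the conductor-like model of acetonitrile.

How often such an estimate holds was counted on some computed cases of the class; for further cases it may hold less often.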